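Student: When `CC1CC(O)=C(N)C1=O` rearranges to `CC1CC1(O)C(N)=C=O`, what happens along the way, and how high is the climb?

Tutor: Let us begin with the drawing, `C[CH:2]1C[C:7](O)=[C:9](N)[C:4]1=O>>C[CH:2]1C[C:7]1(O)[C:9](N)=[C:4]=O`. The reactant is a ring of five carbon atoms. C2 carries the methyl group and sits between the ring methylene and C4, the carbonyl carbon. C7 bears the hydroxy group and is drawn with a double bond to C9, which bears the amino group and is in turn joined to C4. In the product C2 has changed partners. C2-C4 breaks and C2-C7 forms, so a ring of three carbon atoms closes from C2, the methylene carbon and C7. C7-C9 drops to a single bond, and C4-C9 rises to a double bond, which leaves C4 as the middle carbon of a ketene. The four reacting atoms C2, C4, C9 and C7 form a ring of four atoms at the transition state.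

Somebody who saw only these structures made a forecast. The forecaster reasoned that the product should lie above the reactant in energy, and that the transition state should therefore come late. The forecaster thought that the amino group on C9 would push electron density toward C4 and ease the release of C2. It reasoned that C7 would accept the migrating carbon poorly until the three-carbon unit had reorganized, so it expected C2-C4 to change before C2-C7. The forecaster pictured the migrating carbon as bridging throughout, so a single stage was expected. The forecaster argued that a carbon-carbon bond would have to break with compensation arriving only at the close, and its estimate of the barrier should be read with that in mind.

Now we walk the path. Two conventions are needed: the level is B3LYP-D3(BJ)/def2-SVP in the gas phase and the energies are given in electronic energy, unless something else is named; a barrier is counted from the minimum at the reactant end of the path. Also, the bond orders are of Wiberg's kind, in the IAO basis and the charges are IAO charges.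

Look at the two bonds of C2 on the way up: 24% into the stretch of the path in which the bonds change, the electronic energy at B3LYP-D3(BJ)/def2-SVP in the gas phase stands at 60.6 kcal/mol above the minimum at the reactant end of the path; C2-C7 is 2.10 Å long (bond order 0.11), C2-C4 is 1.92 Å long (0.69).

Where does the top lie? In the calculation, the transition state comes at 58% of the stretch of the path in which the bonds change. On its position: the blind forecast that the transition state would be late holds: judged by how far the bond changes have come, the transition state is late.

How high is that top? The calculation gives a 78.7 kcal/mol barrier in electronic energy above the minimum at the reactant end of the path at B3LYP-D3(BJ)/def2-SVP in the gas phase. The second level applied to the same geometries gives an 81.0 kcal/mol barrier in electronic energy above the minimum at the reactant end of the path at ωB97M-V/def2-TZVP//B3LYP-D3(BJ)/def2-SVP in the gas phase. On the height: the blind forecast of 52.0 kcal/mol for the barrier in electronic energy above the minimum at the reactant end of the path at B3LYP-D3(BJ)/def2-SVP in the gas phase lies 26.7 kcal/mol under the calculated value.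

Past the top, look again at the same two bonds of C2: 75% into the stretch of the path in which the bonds change, the electronic energy at B3LYP-D3(BJ)/def2-SVP in the gas phase stands at 75.0 kcal/mol above the minimum at the reactant end of the path; C2-C7 is 1.78 Å long (bond order 0.69), C2-C4 is 2.49 Å long (0.11).

Do the two bonds change one by one? For the new bond, C2-C7 reaches half of its change at 57% of the stretch of the path in which the bonds change. For the old bond, C2-C4 reaches half of its change at 41% of that stretch. On the sequence: the blind forecast that C2-C4 would change before C2-C7 along the path has the numbers leaning in its favour: they put C2-C4 ahead, though not by enough on every measure for a firm call.

What remains is the shape of the path: the forecast that the path would run in one stage holds: the path has a single stage.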